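`CC(=O)[N-:8][N+:5](C)=[CH2:6].C[C:1]#[C:9]c1ccoc1>>CC(=O)[N:8]1[N:5](C)[CH2:6][C:9](c2ccoc2)=[C:1]1C`

`CC(=O)[N-:8][N+:5](C)=[CH2:6].C[C:1]#[C:9]CC#N>>CC(=O)[N:8]1[N:5](C)[CH2:6][C:9](CC#N)=[C:1]1C`

Read from left to right, both reactions drawn here are of one class: each is a 1,3-dipolar cycloaddition of an azomethine imine to an alkyne.

The azomethine imine is the same in both reactions: `[CH2:6]=[N+:5](C)[N-:8]C(C)=O`. It is an open chain of three atoms. C6, a methylene end, is double-bonded to N5, which carries a methyl group and a formal positive charge, and N5 is joined to N8, which carries an acetyl group and a formal negative charge. The alkyne partner also keeps a common core, a triple bond between C1 and C9 with a methyl group on C1. In both reactions the alkyne adds across the two ends of the chain, and two new bonds form: C6-C9 and N8-C1. C6-N5 drops to a single bond, and C9-C1 drops to a double bond. Nothing leaves, so each product holds every atom of its two partners.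

The one group that is changed sits directly on C9, an alkyne carbon that gains a bond. In the 3-furyl member it is a furan ring, joined to C9 through a ring carbon that has no bond to the ring oxygen. In the cyanomethyl member it is a methylene carbon bonded to C9, and that carbon carries the cyano group.

Each product is a five-membered ring of two nitrogens and three carbons, with the acetyl group on one nitrogen and a methyl group on the other. In both products C6 is a ring methylene between N5 and C9, the ring double bond joins C9 and C1, and the varied group stays on C9.

Gaps of 1.0 kcal/mol or less are left uncalled; both media use one set of geometries, optimised in the gas phase; for either member a barrier is the height above the separated molecules; the numbers compared are electronic energies at B3LYP-D3(BJ)/def2-SVP.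

The 3-furyl member's barrier stands at 10.7 kcal/mol and the cyanomethyl member's at 8.1 kcal/mol in the gas phase; the gap is 2.6 kcal/mol, and the lower barrier is the cyanomethyl member's.

In a conductor-like polarizable continuum model of acetonitrile, the 3-furyl member has a barrier of 13.1 kcal/mol and the cyanomethyl member one of 11.1 kcal/mol, a gap of 2.0 kcal/mol with the cyanomethyl member as the lower.

Between the gas phase and the conductor-like model of acetonitrile the two barriers move by +2.4 kcal/mol (the 3-furyl member) and +3.0 kcal/mol (the cyanomethyl member); with its sign, as the cyanomethyl member's barrier less the 3-furyl member's, the gap reads -2.6 kcal/mol and then -2.0 kcal/mol: a move of 0.6 kcal/mol.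

Over 150 counted pairs, made of 171 reactions of this class, a barrier's move has a median size of 3.3 kcal/mol, a gap's move one of 0.6 kcal/mol, and eight of ten gaps move by no more than 1.2 kcal/mol; the order that is called in the gas phase, in 104 pairs, stands in the conductor-like model of acetonitrile in 83, is turned round in none and is too close to call in 21; this pair is among those counted.

For a further pair of this class, what the gap is in the gas phase serves as the estimate in the conductor-like model of acetonitrile, and eight of ten stay within 1.2 kcal/mol of that; a barrier by itself moves by 3.3 kcal/mol in the median, at least twice as far as a gap (0.6 kcal/mol); these numbers are on the change of medium alone, not on how true the continuum model is.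

The gap of this pair moves by 0.6 kcal/mol, which lies within the 1.2 kcal/mol that covers eight cases of ten; the cyanomethyl member has the lower barrier in the gas phase and in the conductor-like model of acetonitrile alike: the order holds.

How often such an estimate holds was counted on some computed cases of the class; for further cases it may hold less often.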